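The bonds to account for in `O=[C:2]1[CH:5]=[C:8](C(F)(F)F)[C@@H:4]1c1cccnc1>>O=[C:2]=[CH:5]/[C:8](C(F)(F)F)=[CH:4]\c1cccnc1` are C2-C4, C2-C5, C8-C4 and C5-C8. As drawn, from left to right, this step is an electrocyclic ring opening of a cyclobutenone to a vinylketene.

I read the drawing as I read any scheme, atom by atom. The starting material is a four-membered cyclic ketone with one carbon-carbon double bond in the ring. Going round that ring, the carbonyl carbon C2 is joined to C5, C5 is double-bonded to C8, C8 is joined to C4, and C4 closes back onto C2. The product has no such ring. It is an open chain that runs from the carbonyl oxygen through C2, C5 and C8 to C4.

Now the bookkeeping. C2-C4 breaks. That is the one bond lost, and no new bond joins two atoms that stood apart in the starting material. C2-C5 rises to a double bond, so C2 carries double bonds to both its oxygen and C5, and that is the ketene end of the product. C8-C4 rises to a double bond. C5-C8 drops to a single bond. The double bond of the ring has thus moved along the chain by one position, and the carbon skeleton stays in one piece.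

Next, what each reacting atom carries. C2 holds the oxygen and nothing else beyond its ring neighbours. C5 holds one hydrogen, on both sides of the arrow. C8 holds the trifluoromethyl group, which stands on a ring alkene carbon in the starting material and on a carbon of the new alkene in the product. C4 holds one hydrogen and a pyridine ring, bonded through the ring carbon two bonds away from the ring nitrogen. In the starting material C4 is the one stereocentre drawn. In the product C4 is an alkene carbon, with the pyridine ring on it and the trifluoromethyl group on its neighbour C8. So the bond that breaks has the carbonyl carbon at one end and the pyridine-bearing carbon at the other. No bond to the fluorines, the ring nitrogen or the carbonyl oxygen changes as drawn.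

Counted from the minimum at the reactant end of the path, the energies are electronic, at B3LYP-D3(BJ)/def2-SVP in the gas phase; how far a bond has come is measured by the share made of its change in Wiberg bond order from end to end of the path. 24.8 kcal/mol up to the saddle point, -8.4 kcal/mol from end to end of the path. The saddle point in numbers: C2-C4 2.13 Å (bond order 0.39). The breaking bond has come 58% of its way at the saddle point; the 632 steps of its class computed alike show a median of 59%, eight of ten between 56% and 63%: this step lies inside that span. Of these steps the half with a reaction energy of -1.5 kcal/mol or under has its saddle points at a median of 58%, the other half at 60%: in this class the bonds have come less far at the saddle points of the steps with the lower reaction energies; this step is of the half with the lower reaction energies. Its class beside two others computed alike, in the order of their median reaction energies; each gives that median and the median of how far the bonds have come at the saddle points: a 1,3-dipolar cycloaddition of a nitrile sulfide to an alkyne, 205 steps: -75.4 kcal/mol, 18%; a six-electron ring closure of a dienylketene to a cyclohexa-2,4-dienone, 94 steps: -28.2 kcal/mol, 28%; this step's class, 632 steps: -1.5 kcal/mol, 59%. In this step's class the bonds have come within 4 points of the class's median in eight of ten or more of the steps: so much to allow for on a next step of the class; less far the lower that next step's reaction energy.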